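Question: for the shift that turns `C=CC(C)C(N)=O` into `C=CO/C(N)=C\C`, how high is the barrier, how long are the two changing bonds at the saddle point, and where on the path does the saddle point lie?

The forecaster could see the two drawn structures, the list of bonds that change, and the method and medium of the calculation. It could see no energy, no length and no bond order. With labels the step is `C=[CH:3][CH:8](C)[C:9](N)=[O:4]>>C=[CH:3][O:4]/[C:9](N)=[CH:8]\C`. The vinyl group is bonded through C3 to the carbon C8, which also bears a methyl group and is joined to the amide carbon C9. In the product the same C3 is bonded to the oxygen O4. C8-C3 breaks and C3-O4 forms. In the drawn structures C9-O4 drops to a single bond and C8-C9 rises to a double bond. The reacting atoms C3, C8, C9 and O4 make a ring of four atoms at the transition state.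

From these structures the forecaster reasoned toward the barrier as follows. It reasoned that a shift of an alkenyl group through such a four-atom array should be electronically disfavoured. It thought that C3 would bond poorly to both of its partners at once, so the barrier should be high. The forecaster argued that the amino group on C9 would push electron density toward O4 and C8. It pictured a polarised saddle point in which C3 would carry some cationic character. That polarisation was expected to take something off the barrier, but the forecaster judged that the step would stay hard to reach.

On the position of the saddle point the forecaster reasoned from the balance of bonds. It thought that giving up the carbonyl group and the amide stabilisation would put the product above the reactant. The saddle point should then come late, and the forecaster expected the new bond to oxygen to be already fairly short. The breaking carbon-carbon bond was expected to be well stretched.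

Now the calculation, beginning with geometry. The bond to be given up starts from a C8-C3 distance of 1.51 Å at the reactant end of the path. The optimised saddle point has a C8-C3 distance of 1.99 Å at the transition state. The forecast of 2.15 Å for C8-C3 is 0.16 Å longer than the calculated value. The new bond to oxygen ends as a C3-O4 distance of 1.36 Å at the product end of the path. On the way there the saddle point shows a C3-O4 distance of 1.65 Å at the transition state. For this bond, the forecast of 1.92 Å for C3-O4 is 0.27 Å longer than the calculated value.

How far have the bonds come in terms of bond order? A convention is needed here: charges are IAO charges and bond orders are Wiberg bond orders in the IAO basis, at B3LYP-D3(BJ)/def2-SVP. The computed structure carries a bond order of 0.62 for C3-O4 at the transition state and a bond order of 0.52 for C8-C3. The other two ring bonds stand at a bond order of 1.15 for C8-C9 and a bond order of 1.32 for C9-O4. Counted as progress, C3-O4 has covered 59% of the way to its product bond order, and C8-C3 has covered 49% of the way to its product bond order. Over both bonds, the two forming and breaking bonds have made 54% of their change in bond order on average. As to the course of the path, the path has a single stage. That brings up the position of the saddle point: the blind forecast that the transition state would be late does not hold: the transition state is central.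

The charges can be followed atom by atom. The migrating carbon goes from C3 with a charge of -0.11 e at the reactant end of the path to C3 with a charge of 0.06 e at the transition state. The carbon it leaves goes from C8 with a charge of -0.15 e at the reactant end of the path to C8 with a charge of -0.29 e at the transition state. The oxygen goes from O4 with a charge of -0.48 e at the reactant end of the path to O4 with a charge of -0.36 e at the transition state.

Energies remain, and they need their convention: unless something else is named, an energy here is an electronic energy at ωB97M-V/def2-TZVP on geometries from B3LYP-D3(BJ)/def2-SVP in the gas phase, and a barrier is counted from the minimum at the reactant end of the path. Between reactant and product the calculation finds a reaction energy of 31.2 kcal/mol in electronic energy between the minima at the two ends of the path at ωB97M-V/def2-TZVP//B3LYP-D3(BJ)/def2-SVP in the gas phase. The climb to the saddle point comes out as a barrier in electronic energy above the minimum at the reactant end of the path at ωB97M-V/def2-TZVP//B3LYP-D3(BJ)/def2-SVP in the gas phase that comes to 83.1 kcal/mol. The blind forecast of 52.0 kcal/mol for the barrier in electronic energy above the minimum at the reactant end of the path at ωB97M-V/def2-TZVP//B3LYP-D3(BJ)/def2-SVP in the gas phase lies 31.1 kcal/mol under the calculated value.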